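The cyanomethyl member: `N#CC[N:3]1[CH2:8][CH2:4][C:1]1=O>>N#CC[N:3]=[C:1]=O.[CH2:8]=[CH2:4]`. The ethyl member: `CC[N:3]1[CH2:8][CH2:4][C:1]1=O>>CC[N:3]=[C:1]=O.[CH2:8]=[CH2:4]`.

As drawn, from left to right, either reaction is a [2+2] cycloreversion of a beta-lactam to an alkene and an isocyanate.

One change separates the two structures: the group on N3 is cyanomethyl in the cyanomethyl member and ethyl in the ethyl member. Cyanomethyl is a methylene on N3 carrying a cyano group; ethyl is a methylene carrying a methyl group. Each reactant is a beta-lactam, a four-membered ring running N3, C8, C4, C1 and back to N3, with C1 as the carbonyl carbon. Same bond changes in both members. C4-C1 breaks. C8-N3 breaks. C4-C8 rises to a double bond. N3-C1 rises to a double bond. Note for later: the varied group sits directly on N3, a reacting atom. N3 is an end of the breaking C8-N3 bond. The group's own bonds stay as drawn. Products: ethene from C4 and C8, plus an isocyanate built on N3 and C1, still bearing the group on N3: cyanomethyl isocyanate or ethyl isocyanate.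

For either member a barrier is the height above the reactant at its lowest located minimum; no structure is optimised anew in the solvent model: the geometries are the gas-phase ones; electronic energy and the level B3LYP-D3(BJ)/def2-SVP apply to every barrier here; a gap is called only where it is larger than 1.0 kcal/mol.

In the gas phase, the cyanomethyl member has a barrier of 57.0 kcal/mol and the ethyl member one of 58.6 kcal/mol; between the two lies a gap of 1.6 kcal/mol, the cyanomethyl member being the lower.

In a conductor-like polarizable continuum model of toluene one finds a barrier of 57.2 kcal/mol for the cyanomethyl member and of 59.4 kcal/mol for the ethyl member: the cyanomethyl member has the lower barrier, by 2.2 kcal/mol.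

The change from the gas phase to the conductor-like model of toluene moves the cyanomethyl member's barrier by +0.2 kcal/mol and the ethyl member's by +0.8 kcal/mol; with its sign, as the ethyl member's barrier less the cyanomethyl member's, the gap reads +1.6 kcal/mol and then +2.2 kcal/mol: a move of 0.6 kcal/mol.

Across 41 counted pairs of 32 reactions in this class, the same change of medium moves a barrier by 0.4 kcal/mol in the median and a pair's gap by 0.5 kcal/mol, sizes without sign; eight of ten gaps move by 0.7 kcal/mol or less; 12 of the pairs have a gap that is called in the gas phase: in the conductor-like model of toluene the order is kept in 12 of these, turned round in none and too close to call in none; this pair is one of those counted.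

For a further pair of this class, the gap in the conductor-like model of toluene is usually found within 0.7 kcal/mol of the gap in the gas phase; a barrier's own median move, 0.4 kcal/mol, does not exceed a gap's 0.5 kcal/mol; what is counted is what the change of medium does to a pair's gap, not the error of the continuum model.

This pair's gap moves by 0.6 kcal/mol, within the allowance of 0.7 kcal/mol; the cyanomethyl member has the lower barrier in the gas phase and in the conductor-like model of toluene alike: the order holds.

How often such an estimate holds was counted on some computed cases of the class; for further cases it may hold less often.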